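The forecaster's first thought on seeing the structures was that one of the two molecules should be strongly electron-poor.

Drawn out, the step is `C[C:3]([CH:7]=[CH2:6])=[CH2:5].O=C1C=C(Br)C(=O)[CH:9]=[CH:2]1>>C[C:3]1=[CH:7][CH2:6][C@H:9]2C(=O)C(Br)=CC(=O)[C@H:2]2[CH2:5]1`. The step drawn here, read from left to right, is a Diels-Alder reaction. Partner A is `[CH2:6]=[CH:7][C:3](=[CH2:5])C`, which bears C3, C5, C6 and C7, and partner B is `O=C1[CH:2]=[CH:9]C(=O)C(Br)=C1`, which bears C2 and C9. In partner A a methyl group stands on C3. In partner B, C9 and C2 lie in a six-membered ring with two carbonyl groups, and a bromine stands on the other ring double bond. Two bonds form, C6-C9 and C5-C2, and a new six-membered ring closes. C7-C3 rises to a double bond, while C6-C7, C3-C5 and C9-C2 each drop to a single bond.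

How high should the climb be? The forecaster reasoned that partner B was strongly electron-poor because both ends of its reacting double bond sat next to carbonyl groups. It reasoned that the bromine withdrew further electron density. The forecaster expected partner A to donate into that double bond readily, and it thought that this should keep the barrier down.

How long should the two forming bonds be at the transition state? The forecaster argued, probably mistakenly, that C6 carried the larger frontier coefficient of the diene and was the more nucleophilic end; with the methyl on C3, that end is normally C5. It judged C9 and C2 to be nearly equivalent, so that the asymmetry should come mainly from the diene. The forecaster expected C6-C9 to be the shorter bond and C5-C2 the longer one.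

Where should the transition state lie along the path? The forecaster reasoned that so activated a partner B and a strongly exothermic ring formation should place it closer to the reactants than to the products. It concluded that the transition state should be early, with the forming bonds still long.

Now to the optimised structures, and to the lengths. The calculation locates an exo saddle point with a single imaginary frequency of 421i cm-1, and its reacting atoms form a ring of six. This structure has C6-C9 measuring 2.31 Å at the transition state. The forecast of 2.18 Å for C6-C9 came out 0.13 Å too short, which counts as a hit. Beside it stands C5-C2 measuring 2.23 Å. The forecast of 2.32 Å for C5-C2 came out 0.09 Å too long, which counts as a hit. The guess that C6-C9 would be the shorter of the two bonds, however, did not hold. For scale, the path ends with C6-C9 measuring 1.54 Å at the product end of the path and C5-C2 measuring 1.53 Å.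

How far have the bonds travelled at the saddle point? Here bond orders are Wiberg bond orders in the IAO basis and charges are IAO charges. The structure has C6-C9 with a bond order of 0.31 at the transition state and C5-C2 with a bond order of 0.35. Inside partner A it has C7-C3 with a bond order of 1.33, C6-C7 with a bond order of 1.54 and C3-C5 with a bond order of 1.47. Inside partner B it has C9-C2 with a bond order of 1.42. On average the two forming bonds stand at 33% of their change in bond order. The blind forecast that the transition state would be early holds: the transition state is early. At the transition state, C5-C2 and C6-C9 are about equally far along, and along the path the bonds change in one stage.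

What remains is the energy. What follows is enthalpy at B3LYP-D3(BJ)/def2-SVP in the gas phase wherever nothing else is named, with each barrier counted from the separated molecules. The step as a whole has a reaction energy of -41.0 kcal/mol in enthalpy between the separate, relaxed molecules of the two sides at B3LYP-D3(BJ)/def2-SVP in the gas phase.

What is the climb made of? The 20.5 kcal/mol of electronic energy to distort partner A, the 8.7 kcal/mol of electronic energy to distort partner B and the electronic interaction energy of -20.2 kcal/mol between them add up to the barrier of 9.0 kcal/mol in electronic energy above the separated molecules at B3LYP-D3(BJ)/def2-SVP in the gas phase. The electronic distortion energy of partner A at B3LYP-D3(BJ)/def2-SVP in the gas phase, 20.5 kcal/mol, is larger than that of partner B, 8.7 kcal/mol. As for the medium, going from the gas phase to the SMD (solvation model based on density) continuum model of toluene at B3LYP-D3(BJ)/def2-SVP, in electronic energy, moves the barrier, counted from the separated molecules, by 0.1 kcal/mol, which counts as about the same.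

How high is the barrier, then, across the methods? One figure is a barrier in enthalpy above the separated molecules at M06-2X/def2-TZVP//B3LYP-D3(BJ)/def2-SVP in the gas phase that comes to 16.0 kcal/mol. Next comes a barrier in enthalpy above the separated molecules at B3LYP-D3(BJ)/def2-TZVP//B3LYP-D3(BJ)/def2-SVP in the gas phase that comes to 12.9 kcal/mol. A third figure is a barrier in enthalpy above the separated molecules at PBE0-D3(BJ)/def2-SVP//B3LYP-D3(BJ)/def2-SVP in the gas phase that comes to 7.8 kcal/mol. The figure to set against the opening reasoning is a barrier in enthalpy above the separated molecules at B3LYP-D3(BJ)/def2-SVP in the gas phase that comes to 9.8 kcal/mol. The blind forecast of 11.0 kcal/mol for the barrier in enthalpy above the separated molecules at B3LYP-D3(BJ)/def2-SVP in the gas phase came out 1.2 kcal/mol too high, which counts as a hit.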